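`C/[N:1]=[C:3](\C)[CH-:7][N+:2]#[C:4]c1cccc([N+](=O)[O-])c1`

A methyl group sits on N1 and a second one on C3, and an aryl ring with a nitro group meta to its point of attachment sits on C4: `C/[N:1]=[C:3](\C)[CH-:7][N+:2]#[C:4]c1cccc([N+](=O)[O-])c1>>C[n:1]1[c:3](C)[cH:7][n:2][c:4]1-c1cccc([N+](=O)[O-])c1`. Between C3 and N2 stands C7, a carbon with one hydrogen and the formal negative charge. N2 carries the formal positive charge and is triply bonded to C4, while C3 is double bonded to N1.

As drawn, from left to right, this step is a ring closure of a C-imidoyl nitrile ylide to an imidazole.

Which bonds have to change? N1 and C4 are the two ends of the open chain, and C4-N1 forms as the new bond. The product `C[c:3]1[cH:7][n:2][c:4](-c2cccc([N+](=O)[O-])c2)[n:1]1C` holds a five-membered ring. Drawn with localised bonds, C7-C3 rises to a double bond. In the same step, C3-N1 drops to a single bond and C4-N2 drops from a triple to a double bond.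

How far apart do the two ends of the chain stand at the saddle point? The optimised structure, with a single imaginary frequency of 77i cm-1, has C4-N1 measuring 2.72 Å at the transition state, against C4-N1 measuring 1.38 Å at the product end of the path.

How far has each bond changed by then? The bond orders are of Wiberg's kind, in the IAO basis and the charges are IAO charges, at B3LYP-D3(BJ)/def2-SVP. For the new bond, the calculation shows a bond order of 0.13 for C4-N1 at the transition state, and C4-N1 has made 5% of its change in bond order. Along the chain stand a bond order of 2.19 for C4-N2, a bond order of 1.16 for C7-C3 and a bond order of 1.69 for C3-N1.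

Where, then, does this point lie between reactant and product? The saddle point is early.

What happens to the charge at the two ends of the new bond? The carbon end has 0.04 e on C4 at the reactant end of the path and 0.17 e on C4 at the transition state. The nitrogen end has -0.33 e on N1 at the reactant end of the path and -0.36 e on N1 at the transition state.

How high is the climb to the saddle point? Barriers are counted from the minimum at the reactant end of the path; unless something else is named they are given in electronic energy, in the gas phase, at ωB97M-V/def2-TZVP//B3LYP-D3(BJ)/def2-SVP. In the calculation, with the saddle point and the minima on both sides kept as optimised at B3LYP-D3(BJ)/def2-SVP, the barrier in electronic energy above the minimum at the reactant end of the path in the gas phase comes to 1.4 kcal/mol at B3LYP-D3(BJ)/def2-SVP, 1.9 kcal/mol at M06-2X/6-311+G(d,p), 1.5 kcal/mol at M06-2X/def2-TZVP, 0.9 kcal/mol at PBE0-D3(BJ)/def2-SVP and 2.6 kcal/mol at ωB97M-V/def2-TZVP.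

What does a continuum around the molecule do to this climb? Going from the gas phase to a conductor-like polarizable continuum model of acetonitrile at B3LYP-D3(BJ)/def2-SVP, in electronic energy, moves the barrier, counted from the reactant at its lowest located minimum, by 0.8 kcal/mol, which counts as about the same.

Where does the step end? The path closes with a reaction energy in electronic energy between the minima at the two ends of the path at ωB97M-V/def2-TZVP//B3LYP-D3(BJ)/def2-SVP in the gas phase that comes to -67.2 kcal/mol.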